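Student: Given `Fc1cccc([N+:2](=[CH2:10])[CH-:5]/[CH:9]=[CH:3]\[CH3:6])c1>>Fc1cccc([N:2]([CH3:10])/[CH:5]=[CH:9]\[CH:3]=[CH2:6])c1`, which bonds have to change, and how high is the barrier?

Tutor: Start with the bonds that are drawn as made and broken. H6-C6 has to break and H6-C10 has to form: one hydrogen travels from C6 to C10.

The step drawn here, read from left to right, is a [1,6] shift of hydrogen from a methyl group, cis to the dipole on the far carbon of the vinyl group, to the methylene end of a vinyl azomethine ylide, giving an N-methyl-1-aminodiene.

Now look at what sits on those atoms. C6 is the methyl carbon at the end of a carbon chain, and it is bonded to C3. C3 is double-bonded to C9, C9 is bonded to C5, and C5, with the formal negative charge, is bonded to N2. N2 has the formal positive charge, a double bond to C10 and a fluorinated benzene ring as its third substituent. C10 is the methylene end that receives the hydrogen. The drawing changes in other places too: C6-C3 and C9-C5 rise to double bonds, and C3-C9 and N2-C10 drop to single bonds.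

That leaves several open questions, and one convention comes in handy for them: charges are IAO charges and bond orders are Wiberg bond orders in the IAO basis, at B3LYP-D3(BJ)/def2-SVP. At the saddle point, is the hydrogen nearer to C6 or to C10? H6-C6 at the transition state, 1.24 Å, is shorter than H6-C10, 1.58 Å.

How far has each of these bonds come? H6-C6 stands at 29% of its change in bond order at the transition state, and H6-C10 stands at 27% of its change in bond order. Set side by side, at the transition state, H6-C6 and H6-C10 are about equally far along.

What about the bonds along the chain? The saddle point has a bond order of 1.26 for C6-C3 at the transition state, a bond order of 1.50 for C3-C9 and a bond order of 1.40 for C9-C5. At nitrogen, the same structure has a bond order of 1.23 for N2-C10.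

What charge does the travelling hydrogen carry? H6 has a charge of 0.13 e on H6 at the reactant end of the path and a charge of 0.14 e on H6 at the transition state.

Where does the saddle point lie between reactant and product? This is an early transition state, and the path runs in one stage.

Now for your second question, the height of the step. Here energies are given in free energy (low modes after Grimme, 1 M) at ωB97M-V/def2-TZVP//B3LYP-D3(BJ)/def2-SVP in the gas phase and a barrier is counted from the reactant at its lowest located minimum, unless something else is named. The calculation arrives at a barrier of 7.0 kcal/mol at ωB97M-V/def2-TZVP//B3LYP-D3(BJ)/def2-SVP in the gas phase, in free energy (low modes after Grimme, 1 M), above the reactant at its lowest located minimum.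

And where does the step end? It ends at the N-methyl product, with a reaction energy of -29.1 kcal/mol at ωB97M-V/def2-TZVP//B3LYP-D3(BJ)/def2-SVP in the gas phase, in free energy (low modes after Grimme, 1 M), between the reactant and the product, each at its lowest located minimum.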